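Question: for the reaction `Fc1ccccc1[C:6]1=[C:9](C(F)(F)F)[CH2:4][C:3](=[O:1])[CH2:7]1>>[O+:1]#[C-:3].Fc1ccccc1[C:6](=[CH2:7])[C:9](C(F)(F)F)=[CH2:4]`, which bonds change, and how high is the barrier of this one step in each setting computed?

Two bonds have to break, C7-C3 and C4-C3, and both start at the carbonyl carbon C3. The reactant `Fc1ccccc1[C:6]1=[C:9](C(F)(F)F)[CH2:4][C:3](=[O:1])[CH2:7]1` is a five-membered ring of C3, C4, C9, C6 and C7. C4 and C7 are the methylene carbons on either side of C3, and C6 and C9 share the one carbon-carbon double bond of the ring. C6 carries the ortho-fluorophenyl group and C9 the trifluoromethyl group. Cutting C7-C3 and C4-C3 takes C3 out of the ring with O1 still attached, and this two-atom fragment is carbon monoxide `[C-:3]#[O+:1]`. C3-O1 rises to a triple bond. What remains of the ring is an open chain of four carbons, C4, C9, C6 and C7, with C4 and C7 as its two ends. The drawn product pairs each end with its neighbour: C7-C6 rises to a double bond and C9-C4 rises to a double bond. C6-C9, the double bond of the ring, drops to a single bond. The result is the diene `[CH2:7]=[C:6]([C:9](=[CH2:4])C(F)(F)F)c1ccccc1F`, with a methylene end on C6 and a methylene end on C9. This is the extrusion of carbon monoxide from the ring, and it is drawn as one step. The height of the barrier is a question about the saddle point of that step.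

No structure was relaxed in a solvent: each number there rests on single points at the gas-phase geometries and is set against the gas phase; energies are electronic, at B3LYP-D3(BJ)/def2-SVP, the barrier counted from the minimum at the reactant end of the path; 0.5 kcal/mol or less counts as about the same. For the extrusion of carbon monoxide the calculation finds a barrier of 55.6 kcal/mol in the gas phase. Acetonitrile raises the barrier by 1.6 kcal/mol in the conductor-like model and raises it by 3.6 kcal/mol in SMD. Of the five ring carbons, C3 alone ends up outside the diene. Toluene raises the barrier by 0.9 kcal/mol in the conductor-like model and raises it by 3.2 kcal/mol in SMD. The diene keeps both substituents of the ring, the ortho-fluorophenyl group on C6 and the trifluoromethyl group on C9. Of the two solvents in the conductor-like model, acetonitrile gives the higher barrier, by 0.7 kcal/mol. Charges are IAO charges. The labelled atoms are the ring carbons C3, C4, C6, C7 and C9 and the carbonyl oxygen O1; at them C7-C3 and C4-C3 break, C7-C6 and C9-C4 rise to double bonds, C3-O1 rises to a triple bond and C6-C9 drops to a single bond. The labelled atoms bear 0.44 e less charge, whatever its sign, at the transition state than at the reactant end of the path. Of every 100 steps computed alike whose labelled atoms bear over 0.10 e less charge, signs aside, at the transition state, acetonitrile in the conductor-like model lowers the barrier in 31, leaves it about the same in 35 and raises it in 34: this step is one of the 34 with the higher barrier; in SMD acetonitrile raises this step's barrier.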